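`C[SiH:2](C)[CH2:4]/[CH:7]=[CH:8]/c1ccccc1Cl>>C[SiH:2](C)[C@@H:8](c1ccccc1Cl)[CH:7]=[CH2:4]`

`CC(C)(C)/[CH:8]=[CH:7]/[CH2:4][SiH:2](C)C>>CC(C)(C)[C@H:8]([SiH:2](C)C)[CH:7]=[CH2:4]`

As drawn, from left to right, either reaction is a 1,3-silyl shift of an allylsilane.

The 2-chlorophenyl member and the tert-butyl member share one reacting frame. A dimethylsilyl group, whose silicon Si2 bears two methyl groups and one hydrogen, sits on the methylene carbon C4; C4 is joined to C7, and C7 is double-bonded to C8. In the same step, Si2-C8 forms and Si2-C4 breaks, while C4-C7 rises to a double bond and C7-C8 drops to a single bond. The one group that is changed is the substituent on C8. In the 2-chlorophenyl member it is a benzene ring, attached through a ring carbon whose ring neighbour bears chlorine; in the tert-butyl member it is a quaternary carbon bearing three methyl groups. This group sits directly on C8, an atom that gains a bond in the reaction, and it stays attached there. Each product carries the dimethylsilyl group on C8, which also holds one hydrogen and C7 and is a stereocentre as drawn. C7 and C4 make up a terminal vinyl group, with C4 as its methylene end.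

The zero of both barriers is the reactant at its lowest located minimum; the numbers compared are barriers at B3LYP-D3(BJ)/def2-SVP in the gas phase; both kinds of energy rest on the geometries computed at B3LYP-D3(BJ)/def2-SVP, and the harmonic frequencies are computed there too; two barriers that lie 1.0 kcal/mol or less apart count as too close to call; the free energies are for 298.15 K, each molecule taken as an ideal gas at 1 atm.

In electronic energy the calculation gives 46.4 kcal/mol for the 2-chlorophenyl member and 52.1 kcal/mol for the tert-butyl member, a gap of 5.7 kcal/mol with the 2-chlorophenyl member as the lower.

The 2-chlorophenyl member's barrier stands at 46.7 kcal/mol and the tert-butyl member's at 52.7 kcal/mol in free energy; the gap is 6.0 kcal/mol, and the lower barrier is the 2-chlorophenyl member's.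

With the change of the kind of energy the 2-chlorophenyl member's barrier moves by +0.3 kcal/mol and the tert-butyl member's by +0.6 kcal/mol; with its sign, as the tert-butyl member's barrier less the 2-chlorophenyl member's, the gap reads +5.7 kcal/mol and then +6.0 kcal/mol: a move of 0.3 kcal/mol.

Taking the counted pairs of the class together, 245 pairs of 186 reactions, the same change of the kind of energy moves a barrier by 0.4 kcal/mol in the median and a pair's gap by 0.3 kcal/mol, sizes without sign; eight of ten gaps move by 0.6 kcal/mol or less; counted over the 158 pairs whose gap is called in electronic energy: the same order in free energy in 145, the other order in none, too close to call in 13; this pair is among those counted.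

When a further pair of the class is taken up, carry the gap over from electronic energy to free energy unchanged and allow 0.6 kcal/mol, which covers eight cases of ten; a barrier by itself moves by 0.4 kcal/mol in the median, more than a gap (0.3 kcal/mol) but less than twice as far; what is counted is how the change of the kind of energy carries through a pair, not the error of the harmonic treatment.

The gap of this pair moves by 0.3 kcal/mol, which lies within the 0.6 kcal/mol of eight in ten; the order of the two holds, with the 2-chlorophenyl member the lower in electronic energy as in free energy.

How often such an estimate holds was counted on some computed cases of the class; for further cases it may hold less often.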